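How high is the barrier of this step, and which of the numbers quoted for it is the one to name?

The bonds to name stand in `C[BH-:8](C)[N+:9](c1ccc(F)cc1)=[CH2:1]>>C[B:8](C)[N:9](c1ccc(F)cc1)[CH3:1]`: H8-C1 forms and B8-H8 breaks. As drawn, from left to right, this step is a hydride shift from boron to carbon in the Lewis adduct of a borane and an imine. The step starts from the Lewis adduct of the borane and the imine, and the B-N bond stays; the saddle point and the path are computed here for that adduct alone, in the gas phase.

Read the left side with care. B8 carries two methyl groups, H8 and a formal negative charge. N9 carries the fluorophenyl ring, a formal positive charge and a double bond to C1, a methylene end. On the right both formal charges are gone, C1 is a methyl group on N9, and C1-N9 drops to a single bond. B8 and C1 are both bonded to N9, so H8 travels between two neighbours of that one nitrogen.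

Three things are open. How high does the saddle point stand? How far does that height move from one kind of energy to the next? And from which minimum is it counted?

Let us fix the ground before any number. Here the level is ωB97M-V/def2-TZVP//B3LYP-D3(BJ)/def2-SVP in the gas phase, energies are told in electronic energy and a barrier is measured from the reactant at its lowest located minimum, save where something else is named. On that footing, this step faces a barrier that comes to 25.4 kcal/mol in electronic energy above the reactant at its lowest located minimum at ωB97M-V/def2-TZVP//B3LYP-D3(BJ)/def2-SVP in the gas phase.

Now take the kinds of energy one at a time. Zero-point energy enters the count, and the step has a barrier that comes to 23.8 kcal/mol in electronic energy with zero-point energy above the reactant at its lowest located minimum at ωB97M-V/def2-TZVP//B3LYP-D3(BJ)/def2-SVP in the gas phase. Enthalpy comes next, with a barrier that comes to 23.9 kcal/mol in enthalpy above the reactant at its lowest located minimum at ωB97M-V/def2-TZVP//B3LYP-D3(BJ)/def2-SVP in the gas phase. Then free energy, where the calculation arrives at a barrier that comes to 23.5 kcal/mol in free energy (harmonic, 1 atm) above the reactant at its lowest located minimum at ωB97M-V/def2-TZVP//B3LYP-D3(BJ)/def2-SVP in the gas phase. Seen as a shift, at B3LYP-D3(BJ)/def2-SVP in the gas phase, free energy (harmonic, 1 atm) in place of electronic energy lowers the barrier, counted from the reactant at its lowest located minimum, by 1.9 kcal/mol.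

The treatment of low modes after Grimme gives each vibration an entropy between that of a harmonic oscillator and that of a free rotor, closer to the rotor the softer the vibration, while zero-point energy and enthalpy stay harmonic. With that treatment the step shows a barrier that comes to 23.6 kcal/mol in free energy (low modes after Grimme, 1 atm) above the reactant at its lowest located minimum at ωB97M-V/def2-TZVP//B3LYP-D3(BJ)/def2-SVP in the gas phase.

The standard state is the next thing to change. Here the harmonic treatment yields a barrier that comes to 23.5 kcal/mol in free energy (harmonic, 1 M) above the reactant at its lowest located minimum at ωB97M-V/def2-TZVP//B3LYP-D3(BJ)/def2-SVP in the gas phase. The treatment of the low modes then yields a barrier that comes to 23.6 kcal/mol in free energy (low modes after Grimme, 1 M) above the reactant at its lowest located minimum at ωB97M-V/def2-TZVP//B3LYP-D3(BJ)/def2-SVP in the gas phase.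

What about the starting point of the count? The path itself begins in a minimum at its reactant end, and that minimum is a starting point of its own. Counting from there, the step has a barrier that comes to 24.4 kcal/mol in electronic energy above the minimum at the reactant end of the path at ωB97M-V/def2-TZVP//B3LYP-D3(BJ)/def2-SVP in the gas phase.

Last, where does the step lead? It ends at the neutral product `CB(C)N(C)c1ccc(F)cc1`. The step has a -39.1 kcal/mol reaction energy in electronic energy between the minima at the two ends of the path at ωB97M-V/def2-TZVP//B3LYP-D3(BJ)/def2-SVP in the gas phase. The path shows a -38.9 kcal/mol reaction energy in electronic energy between the minima at the two ends of the path at B3LYP-D3(BJ)/def2-SVP in the gas phase.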